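The bonds to be made and broken in `C[CH2:5][C@H:7](CCC#N)[N+:6](C)(C)[O-:4]>>C/[CH:5]=[CH:7]\CCC#N.C[N:6](C)[OH:4]` are H5-O4, which forms, and H5-C5 and C7-N6, which break.

The step drawn here, read from left to right, is a Cope elimination.

What is the molecule on the left? It is an amine oxide. N6 carries two methyl groups, O4 and C7, with a formal positive charge on N6 and a formal negative charge on O4. C7 is a stereocentre: beside N6 it bears one hydrogen, C5 and a chain of two methylene groups that ends in a cyano group. C5 is a methylene carbon with a methyl group on it, and H5 is one of its two hydrogens.

What stands on the right? Two neutral molecules. One is the nitrile `C/[CH:5]=[CH:7]\CCC#N`, in which C5 and C7 each carry one hydrogen and are joined by a double bond, drawn with the methyl group and the cyanoethyl chain on the same side. The other is dimethylhydroxylamine `C[N:6](C)[OH:4]`, in which N6 carries two methyl groups and O4, and O4 carries the former H5.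

What changes at the reacting atoms? H5 passes from C5 to O4. C7-N6 is lost, and C5-C7 rises to a double bond. The stereocentre at C7 is gone, and so are both formal charges.

Electronic energies in the gas phase are used throughout; by reaction energy is meant the difference between the separate, relaxed molecules of the two sides; one set of geometries, optimised at B3LYP-D3(BJ)/def2-SVP, serves both levels.

The reaction energy of this step is 4.7 kcal/mol at B3LYP-D3(BJ)/def2-SVP, 2.5 kcal/mol at B3LYP-D3(BJ)/def2-TZVP; that is a shift of -2.2 kcal/mol.

Within the class, over 81 counted steps, the same change of level shifts the reaction energy by -3.1 kcal/mol in the median, by -4.4 kcal/mol to -2.0 kcal/mol in eight of ten; this step, one of those counted, lies inside that span.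

With a further step of this class in hand, its reaction energy at B3LYP-D3(BJ)/def2-SVP less 3.1 kcal/mol stands for the one at B3LYP-D3(BJ)/def2-TZVP, with a margin of 1.3 kcal/mol (how far that span reaches from its median); such a margin covers the move from one level to the other and says nothing of the error left at the second.

Applied to this step, the rule turns 4.7 kcal/mol into 1.6 kcal/mol (less 3.1 kcal/mol), where B3LYP-D3(BJ)/def2-TZVP gives 2.5 kcal/mol; the difference, 0.9 kcal/mol, is inside the margin; without the median shift the two values lie 2.2 kcal/mol apart.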